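`O=[C:1]1[CH2:8][CH:2]=[CH:7][C@H:3](C2CCCC2)[O:6]1>>O=[C:1]=[O:6].C1CCC(/[CH:3]=[CH:7]/[CH:2]=[CH2:8])C1`

`COC(=O)c1ccc([C@H:3]2[CH:7]=[CH:2][CH2:8][C:1](=O)[O:6]2)cc1>>COC(=O)c1ccc(/[CH:3]=[CH:7]/[CH:2]=[CH2:8])cc1.O=[C:1]=[O:6]`

The two reactions shown share their class: either one, taken from left to right as drawn, is a retro-hetero-Diels-Alder loss of carbon dioxide from a 3,6-dihydro-2-pyranone to a diene.

The cyclopentyl member and the 4-(methoxycarbonyl)phenyl member differ in one group, the substituent on C3: a saturated five-membered carbocycle in the cyclopentyl member, a benzene ring carrying a methyl ester in the 4-(methoxycarbonyl)phenyl member. The left-hand side of each reaction holds one molecule, with a six-membered ring of C1, C8, C2, C7, C3 and O6. C1 is the carbonyl carbon, bonded to O6 and to the methylene carbon C8. C2 and C7 are joined by the ring's double bond, and C3 carries the varied group and a hydrogen and is bonded to O6. The right-hand side holds two molecules: carbon dioxide, made up of C1, O6 and the carbonyl oxygen of the ring, and an open-chain diene running C3, C7, C2, C8.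

In both reactions C8-C1 breaks and C3-O6 breaks, and the ring is gone. O6-C1 rises to a double bond, as do C7-C3 and C8-C2, and C2-C7 drops to a single bond.

On each side the varied group sits directly on C3, an atom whose bonds change: on the left it is on the ring carbon bonded to O6, on the right on the diene's terminal carbon, at the end opposite the methylene end C8. In the 4-(methoxycarbonyl)phenyl member the ester group lies further off, at the benzene ring position opposite the point of attachment.

What is compared throughout is the reaction energy at B3LYP-D3(BJ)/def2-SVP in the gas phase; structures are not part of the comparison: reactants and products are those of B3LYP-D3(BJ)/def2-SVP, and so are the harmonic frequencies; for both members the reaction energy is taken between the separate, relaxed molecules of the two sides, right-hand side less left-hand side; which member has the lower, that is the more negative, reaction energy is said only for differences above 1.0 kcal/mol; in the free energies the temperature is 298.15 K and each molecule is an ideal gas at 1 atm; both reactions split one molecule into two; the entropy gained with the new free motion enters only the free energy, with a minus sign.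

The reaction energies in electronic energy are 3.7 kcal/mol (the cyclopentyl member) and -4.3 kcal/mol (the 4-(methoxycarbonyl)phenyl member): the 4-(methoxycarbonyl)phenyl member is lower in reaction energy by 8.0 kcal/mol.

The cyclopentyl member has a reaction energy of -12.7 kcal/mol in free energy, the 4-(methoxycarbonyl)phenyl member one of -18.2 kcal/mol; the difference comes to 5.5 kcal/mol, and the lower value belongs to the 4-(methoxycarbonyl)phenyl member.

The 4-(methoxycarbonyl)phenyl member's reaction energy less the cyclopentyl member's equals the energy of an exchange on paper, in which the 4-(methoxycarbonyl)phenyl member's reaction runs forwards and the cyclopentyl member's backwards.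

The shifts from electronic energy to free energy are -16.4 kcal/mol (the cyclopentyl member) and -13.9 kcal/mol (the 4-(methoxycarbonyl)phenyl member); the difference was -8.0 kcal/mol and becomes -5.5 kcal/mol: a change of 2.5 kcal/mol.

For 300 pairs from 247 reactions of the class, one reaction energy shifts by 14.4 kcal/mol and a pair's difference by 0.5 kcal/mol (median sizes); in eight pairs out of ten the difference changes by 1.2 kcal/mol at most; of 215 pairs with a lower member in electronic energy, that member is still the lower in free energy in 176, the other one in 1, and the call is too close in 38; this pair is part of that count.

For a pair of the class that was not counted, no correction is applied: the difference in electronic energy is taken over in free energy, and eight times out of ten that misses by 1.2 kcal/mol or less; in 176 of the 215 ranked pairs the lower member stays the same; for a single reaction energy the median shift is 14.4 kcal/mol, two times the difference's 0.5 kcal/mol or more; agreement between the two settings is counted; the accuracy of the harmonic treatment is a separate matter.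

Carried over unchanged, this pair's difference would be off by 2.5 kcal/mol, outside the 1.2 kcal/mol allowed; the 4-(methoxycarbonyl)phenyl member stays the lower member, in electronic energy and in free energy.

How often such an estimate holds was counted on some computed cases of the class; for further cases it may hold less often.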